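The pentafluorophenyl member: `N#C[C:7]1(C#N)[CH2:3][N:9]1c1c(F)c(F)c(F)c(F)c1F>>N#C[C-:7](C#N)[N+:9](c1c(F)c(F)c(F)c(F)c1F)=[CH2:3]`. The 3,5-difluorophenyl member: `N#C[C:7]1(C#N)[CH2:3][N:9]1c1cc(F)cc(F)c1>>N#C[C-:7](C#N)[N+:9](c1cc(F)cc(F)c1)=[CH2:3]`. Read from left to right, both reactions drawn here are of one class: each is a ring opening of an aziridine to an azomethine ylide.

The core stays the same in both reactions: each reactant is built around a three-membered ring of one nitrogen and two carbons. In the pentafluorophenyl member and the 3,5-difluorophenyl member alike, the ring nitrogen is N9, the methylene carbon is C3, and the ring carbon bearing two cyano groups is C7. The reactants carry no formal charges. In each reaction C7-C3 breaks and no new bond between separate atoms forms, while N9-C3 rises to a double bond. N9 stays attached to both C3 and C7, so the three ring atoms become an open chain. The one group that differs stands directly on N9, a reacting atom: a phenyl ring joined to N9 through one of its carbons. In the pentafluorophenyl member, each of the other five carbons of that phenyl ring carries fluorine. In the 3,5-difluorophenyl member, fluorine stands on the two ring carbons at positions three and five, counted from the carbon attached to N9, and hydrogen stands on the remaining three. Each product is an azomethine ylide that keeps its phenyl group on N9. N9 bears a formal positive charge and is double-bonded to the methylene carbon C3, and C7 bears a formal negative charge and keeps both cyano groups.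

Every barrier below is computed at B3LYP-D3(BJ)/def2-SVP in the gas phase; one set of geometries, from B3LYP-D3(BJ)/def2-SVP, serves both kinds of energy, and the harmonic frequencies come from there too; two barriers that lie 1.0 kcal/mol or less apart count as too close to call; either member's barrier starts from the reactant at its lowest located minimum; a free energy here means 298.15 K and an ideal gas at 1 atm for every molecule. For the pentafluorophenyl member the barrier in electronic energy is 29.2 kcal/mol, for the 3,5-difluorophenyl member it is 24.9 kcal/mol; the 3,5-difluorophenyl member's is the lower by 4.3 kcal/mol. The pentafluorophenyl member comes to a barrier of 26.9 kcal/mol in free energy, the 3,5-difluorophenyl member to one of 23.3 kcal/mol; the 3,5-difluorophenyl member's is the lower by 3.6 kcal/mol. From electronic energy to free energy the pentafluorophenyl member's barrier moves by -2.3 kcal/mol and the 3,5-difluorophenyl member's by -1.6 kcal/mol; the gap between the two, counted as the 3,5-difluorophenyl member's barrier less the pentafluorophenyl member's, changes from -4.3 kcal/mol to -3.6 kcal/mol, by 0.7 kcal/mol. Across 90 counted pairs of 50 reactions in this class, the median size of a barrier's move is 1.6 kcal/mol, that of a gap's move 0.1 kcal/mol; 0.2 kcal/mol or less is the move of eight gaps in ten; counted over the 16 pairs whose gap is called in electronic energy: the same order in free energy in 14, the other order in none, too close to call in 2; the count takes in this pair too. When a further pair of the class is taken up, take the gap in electronic energy as the estimate of the gap in free energy, usually to within 0.2 kcal/mol; the barriers themselves move at least twice as far: 1.6 kcal/mol in the median against 0.1 kcal/mol; these numbers are on the change of the kind of energy alone, not on how true the harmonic treatment is. The gap of this pair moves by 0.7 kcal/mol, which lies beyond the 0.2 kcal/mol that covers eight cases of ten; the 3,5-difluorophenyl member has the lower barrier in electronic energy and in free energy alike: the order holds.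

How often such an estimate holds was counted on some computed cases of the class; for further cases it may hold less often.

Outside that comparison, on the same geometries, the more reliable ωB97M-V/def2-TZVP gives electronic barriers of 38.5 kcal/mol for the pentafluorophenyl member and 33.3 kcal/mol for the 3,5-difluorophenyl member.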